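The groups at the reacting atoms can be read off the drawing: `C/[N+:3]([CH2-:1])=[CH:5]\[C:7](C)=O.C[C:9]#[CH:4]>>C[N:3]1[CH2:1][CH:4]=[C:9](C)[C@H:5]1[C:7](C)=O`.

As drawn, from left to right, this step is a 1,3-dipolar cycloaddition of an azomethine ylide to an alkyne.

What does the ylide carry at its two reacting carbons? C1 is a methylene end with two hydrogens and a formal negative charge. It is bonded to N3, which bears a methyl group and a formal positive charge. N3 is double-bonded to C5, and C5 carries one hydrogen and an acetyl group, attached through its carbonyl carbon C7.

What does the other molecule bring? It is propyne, with the triple bond C9-C4. C4 is the terminal carbon and holds one hydrogen, and C9 bears a methyl group.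

Which bonds are new on the product side? C5-C9 forms between the acetyl-bearing carbon and the methyl-bearing alkyne carbon. C1-C4 forms between the methylene end and the terminal alkyne carbon. No bond between two atoms is gone.

What is the product? It is one neutral molecule with a five-membered ring of N3, C1, C4, C9 and C5. The only double bond in the ring is C9-C4, and the formal charges are gone. C5 is a stereocentre, drawn with a defined configuration.

All energies are electronic energies in the gas phase; the geometries come from B3LYP-D3(BJ)/def2-SVP and stay the same at both levels; reaction energies are differences between the separate, relaxed molecules of the two sides. At B3LYP-D3(BJ)/def2-SVP this step's reaction energy is -70.7 kcal/mol; at B3LYP-D3(BJ)/def2-TZVP it is -63.7 kcal/mol, a shift of +7.0 kcal/mol. For this class (482 counted steps), the same change of level shifts the reaction energy by +7.2 kcal/mol in the median, by +5.8 kcal/mol to +8.2 kcal/mol in eight of ten; this step, one of those counted, lies inside that span. With a further step of this class in hand, the class's rule gives that step's reaction energy at B3LYP-D3(BJ)/def2-TZVP as the one at B3LYP-D3(BJ)/def2-SVP plus 7.2 kcal/mol, allowing 1.4 kcal/mol, as far as that span reaches from the median; what the margin covers is the shift's spread among the counted steps, not the error of either level. Worked on this step, -70.7 kcal/mol plus 7.2 kcal/mol makes -63.5 kcal/mol, against -63.7 kcal/mol at B3LYP-D3(BJ)/def2-TZVP, 0.2 kcal/mol away, inside the margin.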